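`O=C[C:1]1=[CH:6][C@@H:7](c2ccccc2)[S:5](=O)(=O)[CH2:3]1>>O=C[C:1](/[CH:6]=[CH:7]/c1ccccc1)=[CH2:3].O=[S:5]=O`

`CCO[C:1]1=[CH:6][C@@H:7](c2ccccc2)[S:5](=O)(=O)[CH2:3]1>>CCO[C:1](/[CH:6]=[CH:7]/c1ccccc1)=[CH2:3].O=[S:5]=O`

The pair shown is made of two reactions of a single class: from left to right as drawn, a cheletropic loss of sulfur dioxide from a 3-sulfolene to a diene each time.

One group separates the two reactions: the formyl member carries a formyl group on C1, and the ethoxy member carries an ethoxy group on that atom, bonded through its oxygen. On the left-hand side of each reaction stands a single molecule, a five-membered ring of C1, C6, C7, S5 and C3, with a ring double bond between C1 and C6, a phenyl group on C7 and two oxygen atoms on S5. The right-hand side holds two molecules: an open-chain diene and sulfur dioxide. In both members the bonds C7-S5 and C3-S5 break, the ring is gone, and S5 is bonded to no carbon atom. The right-hand side has two double bonds that the left-hand side lacks: C1-C3 rises to a double bond, and C7-C6 rises to a double bond. C6-C1 drops to a single bond and links these two double bonds in the diene. The varied group stands on C1 on both sides of each reaction. C1 is itself an atom whose bonds change, as an end of both C1-C3 and C6-C1. Its neighbour C3 is one of the two carbon atoms that lose their bond to S5; the other, C7, lies two bonds away from C1, through C6.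

What is compared throughout is the electronic reaction energy in the gas phase; structures are not part of the comparison: reactants and products are those optimised at B3LYP-D3(BJ)/def2-SVP for both levels; a difference of 1.0 kcal/mol or less is too close to call; above that, the lower reaction energy is the more negative or less positive one; either member's reaction energy is a difference between the separate, relaxed molecules of the two sides: right-hand side less left-hand side.

The formyl member's reaction energy at B3LYP/def2-SVP amounts to -3.5 kcal/mol, the ethoxy member's to -4.9 kcal/mol; the two differ by 1.4 kcal/mol, with the ethoxy member the lower.

At B3LYP-D3(BJ)/def2-SVP, 5.5 kcal/mol is computed as the reaction energy of the formyl member, 4.5 kcal/mol as that of the ethoxy member: too close to call, the difference being 1.0 kcal/mol.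

Run the ethoxy member's reaction forwards and the formyl member's backwards, on paper: the energy of that exchange is the ethoxy member's reaction energy less the formyl member's.

The step from B3LYP/def2-SVP to B3LYP-D3(BJ)/def2-SVP changes the reaction energy of the formyl member by +9.0 kcal/mol and that of the ethoxy member by +9.4 kcal/mol; with its sign, the difference is -1.4 kcal/mol before and -1.0 kcal/mol after the change, 0.4 kcal/mol apart.

In this class, where 397 pairs of 293 reactions are counted, one reaction energy shifts by 7.8 kcal/mol and a pair's difference by 0.3 kcal/mol (median sizes); in eight pairs out of ten the difference changes by 0.9 kcal/mol at most; 300 pairs can be ranked at B3LYP/def2-SVP, and at B3LYP-D3(BJ)/def2-SVP the ranking is unchanged in 284, reversed in none and lost, as too close, in 16; this pair is part of that count.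

For a pair of the class that was not counted, no correction is applied: the difference at B3LYP/def2-SVP is taken over at B3LYP-D3(BJ)/def2-SVP, and eight times out of ten that misses by 0.9 kcal/mol or less; the ranking is kept in 284 of 300 ranked pairs; one reaction energy alone shifts by 7.8 kcal/mol in the median, at least double the 0.3 kcal/mol of a difference; whether either level is right in itself, these counts do not say.

In this pair the difference changes by 0.4 kcal/mol, within the rule's 0.9 kcal/mol; and a ranking is possible at B3LYP/def2-SVP (the ethoxy member lower) but not at B3LYP-D3(BJ)/def2-SVP.

How often such an estimate holds was counted on some computed cases of the class; for further cases it may hold less often.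

The reaction energies are better taken from ωB97M-V/def2-TZVP, which on the same geometries gives +15.5 kcal/mol for the formyl member and +14.3 kcal/mol for the ethoxy member.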